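`Br[C:1]#[N+:6][O-:5].C[C:9](C)=[CH:2]c1cccc(F)c1`

Let us put on the board the two bonds we have to make, C1-C2 and O5-C9, and write the reaction out in full: `Br[C:1]#[N+:6][O-:5].C[C:9](C)=[CH:2]c1cccc(F)c1>>C[C:9]1(C)[O:5][N:6]=[C:1](Br)[C@@H:2]1c1cccc(F)c1`.

Nothing in the drawing breaks outright. C2-C9 drops to a single bond, and C1-N6 goes from a triple bond to a double bond. O5 stays bonded to N6 on both sides of the arrow.

Now we read the left side atom by atom. In `Br[C:1]#[N+:6][O-:5]` we have a bromine on C1, C1 joined to N6 by a triple bond, a formal positive charge on N6, and O5 on N6 with a formal negative charge. In `C[C:9](C)=[CH:2]c1cccc(F)c1` C9 carries two methyl groups, C2 carries one hydrogen and a fluorinated benzene ring, and C2 and C9 share the double bond.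

On the right, in `C[C:9]1(C)[O:5][N:6]=[C:1](Br)[C@@H:2]1c1cccc(F)c1`, we walk round the new ring: C9, O5, N6, C1, C2 and back to C9, five atoms. The bromine is still on C1, the two methyl groups are still on C9, and the fluorinated benzene ring is still on C2.

As drawn, from left to right, this step is a 1,3-dipolar cycloaddition of a nitrile oxide to an alkene.

Let us fix our terms: here the level is B3LYP-D3(BJ)/def2-SVP in the gas phase, energies are told in electronic energy and a barrier is measured from the complex of the two partners, save where something else is named. For the bonds, by bond order is meant the Wiberg bond order in the IAO basis.

How high is the top of the climb? The calculation gives a 13.0 kcal/mol barrier at B3LYP-D3(BJ)/def2-SVP in the gas phase, in electronic energy, above the complex of the two partners. Right beside it stands a 15.9 kcal/mol barrier at ωB97M-V/def2-TZVP//B3LYP-D3(BJ)/def2-SVP in the gas phase, in electronic energy, above the complex of the two partners.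

Where on the path does that top stand? 25% of the stretch of the path in which the bonds change lies before the transition state.

And how far have the two forming bonds come at the transition state? At the transition state the two forming bonds stand, on average, at 22% of their change in bond order; under 40% counts as early and over 60% as late, so it is early; the per cent of the stretch measures something else, the place on the way. Along the path the bonds change in one stage.

We turn now to the atoms C1 and C2, and with them O5 and C9. 48% into the stretch of the path in which the bonds change, the electronic energy at B3LYP-D3(BJ)/def2-SVP in the gas phase stands at 6.6 kcal/mol above the complex of the two partners; C1-C2 is 1.98 Å long (bond order 0.58), O5-C9 is 2.21 Å long (0.39).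

We stay with the same pairs, C1 with C2 and O5 with C9. 97% into that stretch the energy stands at -32.6 kcal/mol; C1-C2 is 1.56 Å long (bond order 0.95), O5-C9 is 1.64 Å long (0.80).

The path goes on beyond the point at 97% of that stretch: the energy there is still 10.8 kcal/mol above the minimum at the product end of the path. For the whole step we have a reaction energy of -43.4 kcal/mol at B3LYP-D3(BJ)/def2-SVP in the gas phase, in electronic energy, between the minima at the two ends of the path. B3LYP-D3(BJ)/def2-SVP puts this step's reaction energy too high: on the same geometries ωB97M-V/def2-TZVP gives -53.9 kcal/mol.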